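The tetrazole ring of `CC(=O)OC[n:9]1[n:8][cH:2][n:7][n:1]1` is a five-membered ring of four nitrogen atoms and one carbon atom. N9 bears a methylene group, and that methylene group is joined through oxygen to an acetyl group. C2 bears one hydrogen and sits between N8 and N7, while N9 sits between N8 and N1. N7 and N1 are bonded to each other. The step as drawn is `CC(=O)OC[n:9]1[n:8][cH:2][n:7][n:1]1>>CC(=O)OC[N-:9][N+:8]#[CH:2].[N:7]#[N:1]`. The step drawn here, read from left to right, is a loss of dinitrogen from a 2-substituted tetrazole to a nitrile imine. Two bonds break, C2-N7 and N9-N1. N7 and N1 leave as dinitrogen, and N9, N8 and C2 stay joined to the methylene group.

From these structures one would expect a high barrier. The forecaster reasoned that the ring would have to give up its stabilisation before the strong triple bond of dinitrogen paid this back. It argued that the ester-bearing methylene group on N9 would give the new dipole no more help than any alkyl group. The forecaster reasoned that C2 would carry no aryl group to lower the barrier. The forecaster judged the overall step roughly thermoneutral to modestly exothermic, and it concluded that the transition state should be central. The forecaster reasoned that N9-N1 would be the weaker of the two breaking bonds. C2-N7 should carry partial double-bond character. The forecaster concluded that N9-N1 should change before C2-N7. A single continuous stage without an intermediate would carry both bonds through.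

In the calculation, the level is B3LYP-D3(BJ)/def2-SVP in the gas phase, the energies are given in electronic energy and a barrier is counted from the minimum at the reactant end of the path, unless something else is named. For the bonds under discussion, the bond orders are of Wiberg's kind, in the IAO basis and the charges are IAO charges. Where does the transition state lie? The transition state is reached at 60% of the stretch of the path in which the bonds change. For C2-N7 and N9-N1, once 60% of the stretch of the path in which the bonds change lies behind, the electronic energy at B3LYP-D3(BJ)/def2-SVP in the gas phase has come to 42.1 kcal/mol above the minimum at the reactant end of the path; C2-N7 measures 1.81 Å (bond order 0.52), N9-N1 measures 2.18 Å (0.32). The blind forecast that the transition state would be central does not hold: the two breaking bonds have made 69% of their change in bond order at the transition state, on average: by that measure (under 40% early, over 60% late) it is late; where it lies on the way, in per cent of the stretch, is another measure. The climb to this saddle point comes out as a barrier of 48.3 kcal/mol at ωB97M-V/def2-TZVP//B3LYP-D3(BJ)/def2-SVP in the gas phase, in electronic energy, above the minimum at the reactant end of the path. The path's own profile gives a barrier of 42.1 kcal/mol at B3LYP-D3(BJ)/def2-SVP in the gas phase, in electronic energy, above the minimum at the reactant end of the path. The blind forecast of 38.0 kcal/mol for the barrier in electronic energy above the minimum at the reactant end of the path at B3LYP-D3(BJ)/def2-SVP in the gas phase lies 4.1 kcal/mol under the calculated value. As for the course of the path, the blind forecast that the path would run in one stage holds: the path runs in one stage. Which of C2-N7 and N9-N1 changes first along the path? The forecast that N9-N1 would change before C2-N7 along the path has the numbers leaning in its favour: at the transition state they put N9-N1 ahead, though not by enough on every measure for a firm call. Again for C2-N7 and N9-N1, once 97% of the stretch of the path in which the bonds change lies behind, the electronic energy at B3LYP-D3(BJ)/def2-SVP in the gas phase has come to 28.7 kcal/mol above the minimum at the reactant end of the path; C2-N7 measures 2.43 Å (bond order 0.09), N9-N1 measures 2.46 Å (0.08). From the point at 97% of that stretch the energy has 8.9 kcal/mol yet to fall to the minimum at the product end of the path. The step carries a reaction energy of 19.8 kcal/mol at B3LYP-D3(BJ)/def2-SVP in the gas phase, in electronic energy, between the minima at the two ends of the path. The blind forecast of a roughly thermoneutral to modestly exothermic step does not hold at this level: the step is uphill in electronic energy.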